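The question is how the step `Cc1ccc([SiH2:3][N:6](C)[C:2](C)=[O:9])cc1>>Cc1ccc([SiH2:3][O:9]/[C:2](C)=[N:6]/C)cc1` runs along its path, how high its barrier is and where its transition state lies. In the left-hand structure, Si3 carries two hydrogens and a para-methylphenyl ring, and its fourth bond goes to N6. N6 also bears a methyl group and C2, and C2 carries a second methyl group and the doubly bound O9. In the right-hand structure, Si3 sits on O9, and C2 is doubly bound to N6, which keeps its methyl group. Si3-O9 forms and Si3-N6 breaks. N6-C2 rises to a double bond and C2-O9 drops to a single bond. The step drawn here, read from left to right, is a 1,3-shift of a silyl group from nitrogen to oxygen.

The forecaster pictured a transition state with Si3 bonded to N6 and O9 at once. The forecaster reasoned that silicon could hold both partners at once, so Si3-O9 should change before Si3-N6. It expected the path to run in one stage, with no intermediate. The forecaster judged that the two ends of the path would lie close in energy, so the transition state should be central. The forecaster thought that the reorganisation of the pi bonds around C2 would be the main electronic cost of the barrier.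

The energies come next, and what follows is electronic energy at B3LYP-D3(BJ)/def2-SVP in the gas phase, with each barrier counted from the minimum at the reactant end of the path, wherever nothing else is named. For the bonds, the charges are IAO charges and the bond orders are of Wiberg's kind, in the IAO basis. How many stages does the path have? The blind forecast that the path would run in one stage holds: the path has a single stage.

Si3 is the atom to watch: 50% of the way along the stretch of the path in which the bonds change, the electronic energy at B3LYP-D3(BJ)/def2-SVP in the gas phase lies 14.4 kcal/mol above the minimum at the reactant end of the path; Si3-O9 measures 1.92 Å (bond order 0.46), Si3-N6 measures 2.04 Å (0.44). Where does the transition state lie? The transition state is reached at 51% of the stretch of the path in which the bonds change. The blind forecast that the transition state would be central holds: the two forming and breaking bonds have made 55% of their change in bond order at the transition state, on average: by that measure (under 40% early, over 60% late) it is central; where it lies on the way, in per cent of the stretch, is another measure.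

The climb to that saddle point comes out as a 12.1 kcal/mol barrier above the minimum at the reactant end of the path, in electronic energy at ωB97M-V/def2-TZVP//B3LYP-D3(BJ)/def2-SVP in the gas phase. Beside it stands a 14.5 kcal/mol barrier above the minimum at the reactant end of the path, in electronic energy at B3LYP-D3(BJ)/def2-SVP in the gas phase. The blind forecast of 25.0 kcal/mol for the barrier in electronic energy above the minimum at the reactant end of the path at B3LYP-D3(BJ)/def2-SVP in the gas phase lies 10.5 kcal/mol over the calculated value.

Do the two bonds at silicon change in a fixed sequence? The blind forecast that Si3-O9 would change before Si3-N6 along the path stays open: the calculation does not settle it.

Then the two bonds at Si3 are read again: 98% of the way along the stretch of the path in which the bonds change, the electronic energy at B3LYP-D3(BJ)/def2-SVP in the gas phase lies 8.1 kcal/mol above the minimum at the reactant end of the path; Si3-O9 measures 1.74 Å (bond order 0.69), Si3-N6 measures 2.54 Å (0.12). From the point at 98% of that stretch the energy has 2.5 kcal/mol yet to fall to the minimum at the product end of the path. The step comes with a 5.6 kcal/mol reaction energy between the minima at the two ends of the path, in electronic energy at B3LYP-D3(BJ)/def2-SVP in the gas phase. At this level, the two ends lie further apart in energy than the forecaster had judged.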